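`CC(C)C/[C:1]([CH2:3]C(C)C)=[O+:6]/[O-:4]`

H3-O4 has to form and H3-C3 has to break in this step, drawn as `CC(C)C/[C:1]([CH2:3]C(C)C)=[O+:6]/[O-:4]>>CC(C)C/[C:1](=[CH:3]/C(C)C)[O:6][OH:4]`.

As drawn, from left to right, this step is a 1,4-shift of a hydrogen from the syn alkyl group of a carbonyl oxide to its end oxygen.

What is the molecule on the left? It is a carbonyl oxide with two isobutyl groups on C1. C1 is doubly bonded to O6, which bears the formal positive charge, and O6 is singly bonded to O4, which bears the formal negative charge. C3 is the methylene carbon of one isobutyl group; it carries H3, a second hydrogen and an isopropyl group.

What is the molecule on the right? It is a vinyl hydroperoxide. C1 carries the other isobutyl group and O6, and O6 is bonded in turn to O4, the end of the chain, which holds H3. C3 carries one hydrogen and the isopropyl group.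

What becomes of the bonds between the heavy atoms, and of the charges? C3-C1 rises to a double bond, and C1-O6 drops to a single bond. The product as drawn has no formal charge on O6 or on O4.

Each reaction energy is taken between the reactant and the product, each at its lowest located minimum; both levels are run on one set of geometries, from B3LYP-D3(BJ)/def2-SVP; the comparison is of electronic energies in the gas phase.

This step's reaction energy reads -17.6 kcal/mol at M06-2X/def2-TZVP and -16.4 kcal/mol at ωB97M-V/def2-TZVP: the reaction energy shifts by +1.2 kcal/mol.

Within the class, over 62 counted steps, the median shift is +1.7 kcal/mol and eight of ten fall between +1.3 kcal/mol and +2.2 kcal/mol; among those counted, this step lies under that span.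

On a further step of the class, the class's rule gives its reaction energy at ωB97M-V/def2-TZVP as the one at M06-2X/def2-TZVP plus 1.7 kcal/mol; the margin is 0.5 kcal/mol (how far the span above reaches from its median); the margin is on the shift between the two levels alone, not on how accurate either level is.

For this step the rule yields -17.6 kcal/mol plus 1.7 kcal/mol, that is -15.9 kcal/mol; the calculation at ωB97M-V/def2-TZVP has -16.4 kcal/mol, 0.5 kcal/mol away, inside the margin; since the margin is the span's longer side, a step beyond the end nearer the median can still lie inside it.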